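I start with the ring in which the bonds change, and I read it from the drawn step: `CC(C)[N-:1]/[N+:4](C)=[N:3]/C.C[C:5]#[CH:9]>>CC(C)[N:1]1[N:4](C)[N:3](C)[CH:9]=[C:5]1C`. At the saddle point the reacting atoms N1, N4, N3, C9 and C5 form a ring of five atoms. The step drawn here, read from left to right, is a 1,3-dipolar cycloaddition of an azimine to an alkyne. Now the structures. The chain N1, N4, N3 belongs to the left partner. N1 carries the isopropyl group and the formal minus charge. N4 carries a methyl group and the formal plus charge. N3 carries the other methyl group. In the alkyne, C9 is the end that bears hydrogen, and C5 bears a methyl group. Two bonds form: N3-C9 and N1-C5. N3-N4 drops to a single bond. C9-C5 is triple on the left and double on the right, inside the new ring.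

I fix the geometry next. The saddle point and the minima on both sides were optimised at B3LYP-D3(BJ)/def2-SVP, and I keep them. Every other level is a single point on those geometries. Three questions are open. How high is the barrier at the geometry's own level? What does each other level do to that barrier? And what becomes of the reaction energy from level to level? Here the level is B3LYP-D3(BJ)/def2-SVP in the gas phase, energies are told in electronic energy and a barrier is measured from the separated molecules, save where something else is named.

I take the shifts now, and I commit to an order by name. I begin with the level that carries the same basis set name as the geometry's own. Set against B3LYP-D3(BJ)/def2-SVP, B3LYP/def2-SVP//B3LYP-D3(BJ)/def2-SVP raises the barrier, counted from the separated molecules, by 8.9 kcal/mol; both barriers are in electronic energy in the gas phase. Then come the two levels that share one functional name, one basis set and then the other. Set against B3LYP-D3(BJ)/def2-SVP, M06-2X/6-31G(d)//B3LYP-D3(BJ)/def2-SVP raises the barrier, counted from the separated molecules, by 1.6 kcal/mol; both barriers are in electronic energy in the gas phase. Set against B3LYP-D3(BJ)/def2-SVP, M06-2X/6-311+G(d,p)//B3LYP-D3(BJ)/def2-SVP raises the barrier, counted from the separated molecules, by 3.2 kcal/mol; both barriers are in electronic energy in the gas phase. One level is left, with a functional name of its own. Set against B3LYP-D3(BJ)/def2-SVP, ωB97M-V/def2-TZVP//B3LYP-D3(BJ)/def2-SVP raises the barrier, counted from the separated molecules, by 4.9 kcal/mol; both barriers are in electronic energy in the gas phase.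

Only now do I write the barriers themselves, in the same order, with the geometry's own level at the head. At the head the calculation places a barrier of 27.5 kcal/mol in electronic energy above the separated molecules at B3LYP-D3(BJ)/def2-SVP in the gas phase. Next I note a barrier of 36.4 kcal/mol in electronic energy above the separated molecules at B3LYP/def2-SVP//B3LYP-D3(BJ)/def2-SVP in the gas phase. Then comes a barrier of 29.1 kcal/mol in electronic energy above the separated molecules at M06-2X/6-31G(d)//B3LYP-D3(BJ)/def2-SVP in the gas phase. I set down a barrier of 30.7 kcal/mol in electronic energy above the separated molecules at M06-2X/6-311+G(d,p)//B3LYP-D3(BJ)/def2-SVP in the gas phase behind that. The calculation closes the row with a barrier of 32.4 kcal/mol in electronic energy above the separated molecules at ωB97M-V/def2-TZVP//B3LYP-D3(BJ)/def2-SVP in the gas phase.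

Last I turn to the reaction energies, in the same order of levels. I begin with a reaction energy that comes to -54.9 kcal/mol in electronic energy between the separate, relaxed molecules of the two sides at B3LYP-D3(BJ)/def2-SVP in the gas phase. Next stands a reaction energy that comes to -46.1 kcal/mol in electronic energy between the separate, relaxed molecules of the two sides at B3LYP/def2-SVP//B3LYP-D3(BJ)/def2-SVP in the gas phase. Then I note a reaction energy that comes to -59.0 kcal/mol in electronic energy between the separate, relaxed molecules of the two sides at M06-2X/6-31G(d)//B3LYP-D3(BJ)/def2-SVP in the gas phase. After that comes a reaction energy that comes to -54.4 kcal/mol in electronic energy between the separate, relaxed molecules of the two sides at M06-2X/6-311+G(d,p)//B3LYP-D3(BJ)/def2-SVP in the gas phase. The row ends with a reaction energy that comes to -54.5 kcal/mol in electronic energy between the separate, relaxed molecules of the two sides at ωB97M-V/def2-TZVP//B3LYP-D3(BJ)/def2-SVP in the gas phase.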